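Notes to self on this ring closure. The forecaster saw the drawn structures, the list of bonds that change, the level and the medium. No number from the calculation reached it, and it had no length, charge or energy to lean on.

Partner A is `C/[N+:8]([O-:5])=[N:6]/C(F)(F)F`, which bears O5, N6 and N8, and partner B is `[CH2:3]=[CH:1]OC`, which bears C1 and C3. Reading the drawing: N8 carries the methyl group and O5, with a formal positive charge on N8 and a formal negative charge on O5. N6 carries the trifluoromethyl group. C1 carries the methoxy group, and C3 is the bare methylene end. N6-C1 and O5-C3 must form, and they close a five-membered ring of C1, N6, N8, O5 and C3. N6-N8 drops to a single bond, and C1-C3 drops to a single bond.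

The forecaster reasoned that the step would be one concerted ring closure with O5, N8 and N6 as a three-atom unit. It expected the methoxy group on C1 to place the nucleophilic character of partner B on C3. It expected the trifluoromethyl group on N6 to make partner A the electron-poor side. The forecaster inferred that C3 would donate into partner A and that O5-C3 would be the tighter contact at the transition state. It reasoned that C1 would then pick up positive character that the methoxy oxygen would stabilise. The forecaster concluded that N6-C1 could remain long. For the barrier, the forecaster thought that the nitrogen-nitrogen-oxygen unit would resist distortion. It argued that a bimolecular step should pay an entropy cost in free energy. It expected help from the trifluoromethyl group, but it did not expect an easy reaction. The forecaster judged that one forming bond would be well along and the other barely started. It concluded that the transition state would be central.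

Now the calculation, starting from the finished ring, which has N6-C1 measuring 1.50 Å at the product end of the path and O5-C3 measuring 1.42 Å. Then back along the path to the saddle point, a structure with a single imaginary frequency of 442i cm-1. Of the stretching of the two forming bonds in the imaginary mode, O5-C3 makes up 59%. The nitrogen-carbon contact there comes with N6-C1 measuring 2.25 Å at the transition state. The forecast of 2.50 Å for N6-C1 was 0.25 Å too long. For the oxygen-carbon contact, the optimised structure has O5-C3 measuring 1.93 Å. The forecast of 2.02 Å for O5-C3 was 0.09 Å too long, which counts as a hit.

Lengths alone leave the question of how far the bonding has come. Charges are IAO charges and bond orders are Wiberg bond orders in the IAO basis, at B3LYP-D3(BJ)/def2-SVP. The two new links stand at an N6-C1 bond order of 0.33 at the transition state and an O5-C3 bond order of 0.47. The other three changing bonds stand at an N6-N8 bond order of 1.23, a C1-C3 bond order of 1.39 and an N8-O5 bond order of 1.23. N6-C1 has covered 36% of the way to its product bond order, and O5-C3 has covered 48% of the way to its product bond order. The two forming bonds have made 42% of their change in bond order on average. The blind forecast that the transition state would be central holds: the transition state is central.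

What about the electrons between the two molecules? Partner B has given up 0.24 e of charge at the transition state, and partner A has taken up 0.24 e of charge at the transition state. Orbitals next. The calculation places the HOMO of partner B at -6.1 eV at B3LYP-D3(BJ)/def2-SVP and the LUMO of partner A at -2.4 eV at B3LYP-D3(BJ)/def2-SVP. The gap from the HOMO of partner B to the LUMO of partner A at B3LYP-D3(BJ)/def2-SVP, 3.7 eV, is smaller than the gap from the HOMO of partner A to the LUMO of partner B at B3LYP-D3(BJ)/def2-SVP, 9.0 eV.

Energies now. The level is PBE0-D3(BJ)/def2-TZVP//B3LYP-D3(BJ)/def2-SVP in the gas phase and the energies are given in free energy (low modes after Grimme, 1 atm), unless something else is named; a barrier is counted from the separated molecules. This step's numbers are for its exo transition state, which lies above the endo one. Bending the molecules into shape is the bill to look at. The electronic distortion energy of partner A at B3LYP-D3(BJ)/def2-SVP in the gas phase, 28.3 kcal/mol, is larger than that of partner B, 13.7 kcal/mol. Against that bill stands an electronic interaction energy of -21.5 kcal/mol between the two distorted partners at the transition state at B3LYP-D3(BJ)/def2-SVP in the gas phase. Counted in electronic energy, the step comes with a 20.4 kcal/mol barrier in electronic energy above the separated molecules at B3LYP-D3(BJ)/def2-SVP in the gas phase. The balance of the whole step is a -6.4 kcal/mol reaction energy in free energy (low modes after Grimme, 1 atm) between the separate, relaxed molecules of the two sides at PBE0-D3(BJ)/def2-TZVP//B3LYP-D3(BJ)/def2-SVP in the gas phase.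

Last comes the height of the free-energy climb. With the saddle point and the minima on both sides kept as optimised at B3LYP-D3(BJ)/def2-SVP, the barrier in free energy (low modes after Grimme, 1 atm) above the separated molecules in the gas phase comes to 34.8 kcal/mol at B3LYP-D3(BJ)/def2-SVP, 33.8 kcal/mol at B3LYP-D3(BJ)/6-31G(d), 40.8 kcal/mol at B3LYP-D3(BJ)/def2-TZVP, 42.5 kcal/mol at ωB97X-D/6-311+G(d,p) and 40.5 kcal/mol at PBE0-D3(BJ)/def2-TZVP. The blind forecast of 27.0 kcal/mol for the barrier in free energy (low modes after Grimme, 1 atm) above the separated molecules at PBE0-D3(BJ)/def2-TZVP//B3LYP-D3(BJ)/def2-SVP in the gas phase was 13.5 kcal/mol too low.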